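What do the frontier orbitals of the two molecules offer, before any bond is drawn? Partner A is `C[C:3](C)=[O+:9][O-:2]`, which bears O2, C3 and O9, and partner B is `C[NH:5]CC1CC1`, which bears H5 and N5. Partner A offers the HOMO of partner A at -6.0 eV at B3LYP-D3(BJ)/def2-SVP and the LUMO of partner A at -1.6 eV at B3LYP-D3(BJ)/def2-SVP. Partner B offers the HOMO of partner B at -5.8 eV at B3LYP-D3(BJ)/def2-SVP and the LUMO of partner B at 1.5 eV at B3LYP-D3(BJ)/def2-SVP. Which filled orbital faces which empty one across the narrower gap? The gap from the HOMO of partner A to the LUMO of partner B at B3LYP-D3(BJ)/def2-SVP, 7.5 eV, is larger than the gap from the HOMO of partner B to the LUMO of partner A at B3LYP-D3(BJ)/def2-SVP, 4.2 eV.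

What do the structures themselves demand? The step as drawn is `C[C:3](C)=[O+:9][O-:2].C[NH:5]CC1CC1>>C[C:3](C)([O:9][OH:2])[N:5](C)CC1CC1`. As drawn, from left to right, this step is an addition of an N-H bond across a carbonyl oxide. Read the two sides atom by atom. In partner A, C3 carries two methyl groups and a double bond to O9. O9 bears the formal positive charge and is joined to O2, which bears the formal negative charge. In partner B, N5 carries a methyl group, a methylene group and H5. That methylene group is attached to a ring of three carbon atoms. On the product side C3 is joined to N5 and O2 to the former H5, so C3-N5 forms, O2-H5 forms and N5-H5 breaks. Two bonds form and one breaks. C3-O9 drops to a single bond. Two things stay open. Does the nitrogen reach C3 while H5 still sits on N5, or does H5 reach O2 at the outset? And how much of all this has happened at the saddle point?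

Lengths come first. The saddle point has C3-N5 at 2.20 Å and O2-H5 at 1.96 Å and N5-H5 at 1.04 Å at the transition state. A length needs a reference. Partner B enters with N5-H5 measuring 1.03 Å at the reactant end of the path. The product has C3-N5 measuring 1.47 Å at the product end of the path and O2-H5 measuring 0.99 Å.

The bond orders are of Wiberg's kind, in the IAO basis, at B3LYP-D3(BJ)/def2-SVP. On that scale, how far has each bond come? C3-N5 has covered 26% of the way to its product bond order at the transition state. O2-H5 has covered 5% of the way to its product bond order. Which of the two new bonds has come further? C3-N5 is further along than O2-H5 at the transition state. And the bond that has to break? N5-H5 has covered 6% of the way to its product bond order at the transition state. Where does this put the saddle point on the path? On average the three forming and breaking bonds stand at 13% of their change in bond order, and the saddle point is early.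

What does reaching this shape cost each partner, and what is gained in return? Unless something else is named, an energy here is an electronic energy with zero-point energy at ωB97M-V/def2-TZVP on geometries from B3LYP-D3(BJ)/def2-SVP in the gas phase and a barrier is counted from the separated molecules. The electronic distortion energy of partner A at B3LYP-D3(BJ)/def2-SVP in the gas phase, 10.3 kcal/mol, is larger than that of partner B, 1.3 kcal/mol. The calculation finds an electronic interaction energy of -23.8 kcal/mol between the two distorted partners at the transition state at B3LYP-D3(BJ)/def2-SVP in the gas phase.

How high is the step? The calculation puts it at a -6.7 kcal/mol barrier at ωB97M-V/def2-TZVP//B3LYP-D3(BJ)/def2-SVP in the gas phase, in electronic energy with zero-point energy, above the separated molecules. Beside it stands a 2.7 kcal/mol barrier at ωB97M-V/def2-TZVP//B3LYP-D3(BJ)/def2-SVP in the gas phase, in electronic energy with zero-point energy, above the complex of the two partners. The minus sign means that the saddle point lies below the separated molecules, which first bind to a complex 9.4 kcal/mol below them. And where does the step end? Its balance is a -39.7 kcal/mol reaction energy at ωB97M-V/def2-TZVP//B3LYP-D3(BJ)/def2-SVP in the gas phase, in electronic energy with zero-point energy, between the separate, relaxed molecules of the two sides.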